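What the forecaster had in hand in this case was limited: the structures of the two molecules, the bonds that change, the level, the medium and the question asked. No computed number was open to it, neither an energy nor a distance, and it had no view of the saddle point. The step in question is `C[C:6]1=[N+:4]([O-:1])CCC1.C[C:2](C(F)(F)F)=[CH2:7]>>C[C@:6]12CCC[N:4]1[O:1][CH2:7][C@@:2]2(C)C(F)(F)F`. As drawn, from left to right, this step is a 1,3-dipolar cycloaddition of a nitrone to an alkene. Partner A is `C[C:6]1=[N+:4]([O-:1])CCC1`, which bears O1, N4 and C6, and partner B is `[CH2:7]=[C:2](C)C(F)(F)F`, which bears C2 and C7.

The drawings alone say a good deal. In partner A, C6 carries a methyl group and is doubly bonded to N4, and N4 bears O1 and a formal positive charge, with the negative charge on O1. In partner B, C2 carries a methyl group and a trifluoromethyl group, and C7 is a methylene end. Two bonds form, C6-C2 and O1-C7. C6-N4 drops to a single bond, and C2-C7 drops to a single bond. A new ring closes through C6, C2, C7, O1 and N4, and in the product C6 and C2 each have four neighbours other than hydrogen.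

The forecaster reasoned that the trifluoromethyl group would make partner B electron poor. It expected the main orbital interaction to run from the filled orbital of partner A into the empty orbital of partner B, with the largest lobes on O1 and C7. The forecaster concluded that O1-C7 should be a short contact at the transition state. It expected C6-C2 to stay long, since that bond would join two heavily substituted carbons and the overlap there should be weaker. The forecaster judged that such a pair of contacts should place the transition state midway along the path. The forecaster also expected the methyl group on C6 and the joining of two substituted carbons to add to the barrier.

Turning to the calculation, the saddle point shows a single imaginary frequency of 430i cm-1, and along the path the bonds change in one stage. Its shape is exo. Endo and exo go by the alkene's methyl group here, and not by its trifluoromethyl group. The optimised structure has C6-C2 at 2.33 Å at the transition state. The forecast of 2.40 Å for C6-C2 proved 0.07 Å too long, which counts as a hit. At the oxygen end it has O1-C7 at 1.86 Å. The forecast of 2.05 Å for O1-C7 proved 0.19 Å too long. The new bonds then settle at C6-C2 at 1.61 Å at the product end of the path and O1-C7 at 1.42 Å.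

Distances are one description of the saddle point, and electron sharing is another. Bond orders are Wiberg bond orders in the IAO basis and charges are IAO charges, at B3LYP-D3(BJ)/def2-SVP. The bond order of O1-C7 at the transition state, 0.52, is larger than that of C6-C2, 0.35. The two bonds drawn double in the reactants stand at a bond order of 1.32 for C6-N4 at the transition state and a bond order of 1.36 for C2-C7. Along the reaction coordinate, of the stretching of the two forming bonds in the imaginary mode, C6-C2 makes up 40%, and of the stretching of the two forming bonds in the imaginary mode, O1-C7 makes up 60%. In terms of progress, C6-C2 has made 38% of its change in bond order at the transition state, and O1-C7 has made 53% of its change in bond order. On average the two forming bonds stand at 46% of their change in bond order. The blind forecast that the transition state would be central holds: the transition state is central.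

Next comes the electronic side of the encounter. For the isolated partners, the calculation places the HOMO of partner A at -5.5 eV at B3LYP-D3(BJ)/def2-SVP and the LUMO of partner B at -0.6 eV at B3LYP-D3(BJ)/def2-SVP. The gap from the HOMO of partner A to the LUMO of partner B at B3LYP-D3(BJ)/def2-SVP, 4.9 eV, is smaller than the gap from the HOMO of partner B to the LUMO of partner A at B3LYP-D3(BJ)/def2-SVP, 7.6 eV. At the saddle point, partner A has given up 0.10 e of charge at the transition state, and partner B has taken up 0.10 e of charge at the transition state. The oxygen terminus carries -0.54 e on O1 at the reactant end of the path and -0.38 e on O1 at the transition state. The methylene end carries -0.26 e on C7 at the reactant end of the path and -0.16 e on C7 at the transition state.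

That leaves the energies. Here the level is ωB97M-V/def2-TZVP//B3LYP-D3(BJ)/def2-SVP in the gas phase, energies are told in electronic energy and a barrier is measured from the separated molecules, save where something else is named. Across the whole step the calculation arrives at a -25.4 kcal/mol reaction energy in electronic energy between the separate, relaxed molecules of the two sides at ωB97M-V/def2-TZVP//B3LYP-D3(BJ)/def2-SVP in the gas phase. For the climb to the saddle point, the barrier in electronic energy above the separated molecules in the gas phase, always with the saddle point and the minima on both sides as optimised at B3LYP-D3(BJ)/def2-SVP, comes to 9.2 kcal/mol at B3LYP-D3(BJ)/def2-SVP, 15.3 kcal/mol at PBE0-D3(BJ)/def2-TZVP, 15.1 kcal/mol at ωB97X-D/6-311+G(d,p), 18.1 kcal/mol at ωB97X-D/def2-TZVP and 14.7 kcal/mol at ωB97M-V/def2-TZVP. The blind forecast of 19.0 kcal/mol for the barrier in electronic energy above the separated molecules at ωB97M-V/def2-TZVP//B3LYP-D3(BJ)/def2-SVP in the gas phase proved 4.3 kcal/mol too high.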